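Start with what is drawn in `C[N:1]([CH2:4][CH:3]=[CH2:8])[C:2](C1CCC1)=[CH2:9]`. N1 carries a methyl group, an allyl group attached through C4, and the enamine carbon C2. C2 bears a cyclobutyl ring and is double-bonded to the methylene end C9. The allyl chain runs from C4 through C3 to the terminal methylene C8. To reach `C/[N:1]=[C:2](\C1CCC1)[CH2:9][CH2:8][CH:3]=[CH2:4]`, C9-C8 forms and N1-C4 breaks. C2-N1 rises to a double bond, and so does C4-C3. C9-C2 drops to a single bond, and C3-C8 drops to a single bond as well. The reacting atoms form a ring of six atoms at the transition state, in the boat shape.

The forecaster reasoned that turning the enamine into an imine would trade weaker bonds for stronger ones. It reasoned that the nitrogen lone pair would be partly twisted out of conjugation in the starting material, so the reaction should release a good deal of energy. For the climb, the forecaster argued that the nitrogen lone pair would push electron density toward the methylene end and loosen the bond to the allyl group. It thought that the boat would add eclipsing repulsion between the two fragments, and it expected the methyl and cyclobutyl groups to add to that cost.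

Before any energy is quoted, the convention: what follows is electronic energy at ωB97M-V/def2-TZVP on geometries from B3LYP-D3(BJ)/def2-SVP in the gas phase wherever nothing else is named, with each barrier counted from the reactant at its lowest located minimum. With that settled, the calculation gives a barrier in electronic energy above the reactant at its lowest located minimum at ωB97M-V/def2-TZVP//B3LYP-D3(BJ)/def2-SVP in the gas phase that comes to 43.7 kcal/mol. On the height of the saddle point, the blind forecast of 34.0 kcal/mol for the barrier in electronic energy above the reactant at its lowest located minimum at ωB97M-V/def2-TZVP//B3LYP-D3(BJ)/def2-SVP in the gas phase was 9.7 kcal/mol too low. For product against starting material, the computed result is a reaction energy of -6.6 kcal/mol in electronic energy between the separate, relaxed molecules of the two sides at ωB97M-V/def2-TZVP//B3LYP-D3(BJ)/def2-SVP in the gas phase. The blind forecast of -17.0 kcal/mol for the reaction energy in electronic energy between the separate, relaxed molecules of the two sides at ωB97M-V/def2-TZVP//B3LYP-D3(BJ)/def2-SVP in the gas phase was 10.4 kcal/mol too low.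

The same saddle point also has a barrier in electronic energy above the minimum at the reactant end of the path at ωB97M-V/def2-TZVP//B3LYP-D3(BJ)/def2-SVP in the gas phase that comes to 40.5 kcal/mol. Next, the geometries stay fixed and the method changes: on the geometries optimised at B3LYP-D3(BJ)/def2-SVP, the saddle point's and those of the minima on both sides, the barrier in electronic energy above the reactant at its lowest located minimum in the gas phase comes to 38.7 kcal/mol at B3LYP-D3(BJ)/def2-SVP, 42.6 kcal/mol at M06-2X/6-311+G(d,p), 42.0 kcal/mol at M06-2X/6-31G(d) and 43.7 kcal/mol at ωB97M-V/def2-TZVP. Set against the method of the geometries, in electronic energy in the gas phase, the change from B3LYP-D3(BJ)/def2-SVP to M06-2X/6-311+G(d,p)//B3LYP-D3(BJ)/def2-SVP raises the barrier, counted from the reactant at its lowest located minimum, by 3.9 kcal/mol. With the other basis set, in electronic energy in the gas phase, the change from B3LYP-D3(BJ)/def2-SVP to M06-2X/6-31G(d)//B3LYP-D3(BJ)/def2-SVP raises the barrier, counted from the reactant at its lowest located minimum, by 3.3 kcal/mol.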